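On seeing `c1(ccc(CCc2nc3c(c(c[n:9]c3[nH]2)-c2sccc2)C)cc1)F.N(C(=O)[CH2:4][Cl:7])C>>n1c2c([nH]c1CCc1ccc(cc1)F)[n+:9]([CH2:4]C(=O)NC)cc(c2C)-c1sccc1.[Cl-:7]`, the forecaster reasoned that two neutral partners would give a charge-separated pair. As drawn, the step is an SN2 attack on an alkyl halide by a pyridine-type nitrogen. In the substrate N9 is an atom of the six-membered ring and carries no hydrogen. In the chloroacetamide C4 is the methylene carbon between the amide carbonyl carbon and Cl7. In the product N9 bears C4 and a formal positive charge, and Cl7 appears as chloride. N9-C4 forms and C4-Cl7 breaks.

The forecaster pictured one displacement at saturated carbon, with the lone pair of N9 attacking the back of C4. It reasoned that charge separation and a tightening of the two partners would add to the barrier. The forecaster expected the amide carbonyl to lower it by stabilising the carbon at the transition state. It thought that the fused imidazole ring and the methyl group would make N9 a better nucleophile than plain pyridine. The forecaster argued that much of the carbon-chlorine stretching would have to come before the forming ion pair gained enough electrostatic stabilisation. It therefore expected a late transition state. It expected C4-Cl7 to be stretched beyond its normal length, and it expected N9-C4 to be substantially developed but longer than in the product.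

Geometries and energies were produced by the neural network potential OrbMol v2. In what follows, gas-phase free energy (Grimme's treatment of low modes, 1 atm and 298 K) is meant, counted from the complex of both partners, except where stated. In the calculation this step has a barrier of 33.7 kcal/mol. The blind forecast of 26.0 kcal/mol for the barrier lies 7.7 kcal/mol under the calculated value. The path started from a single initial conformer.

The geometry around C4 is the next question. The saddle point has N9-C4-Cl7 at 173° at the transition state. The charges and the Wiberg bond orders stem from GFN2-xTB. The optimised structure shows a bond order of 0.40 for N9-C4 in the transition structure and a bond order of 0.45 for C4-Cl7.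

The lengths complete the picture. The product side has an N9-C4 distance of 1.48 Å at the product end of the path. The saddle point has N9-C4 measuring 1.95 Å in the transition state. The forecast of 1.97 Å for N9-C4 is 0.02 Å longer than the calculated value. For the bond to chlorine, the reactant side has C4-Cl7 measuring 1.78 Å at the path's reactant end. The saddle point has C4-Cl7 of length 2.34 Å at the transition state. The guess of 2.32 Å for C4-Cl7 is 0.02 Å shorter than the calculated value. The potential imitates ωB97M-V/def2-TZVPD.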